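In `C1CC1[NH+:7](C1CC1)[BH3-:4].C[CH:6]=[O:3]>>C1CC1[N:7](C1CC1)[BH2:4].C[CH2:6][OH:3]`, the bonds that have to be made are H7-O3 and H4-C6, and those that have to be broken are H7-N7 and B4-H4. As drawn, from left to right, this step is a transfer of two hydrogens from an amine borane to a carbonyl group. The amine borane `[BH3-:4][NH+:7](C1CC1)C1CC1` is one molecule with a bond between nitrogen N7 and boron B4. N7 bears two cyclopropyl groups and H7, and it carries the formal positive charge. B4 bears three hydrogens, one of them H4, and it carries the formal negative charge. The two hydrogens that change partners therefore stand on neighbouring atoms, H7 on N7 and H4 on B4. The other molecule, acetaldehyde `C[CH:6]=[O:3]`, holds the carbon-oxygen double bond C6-O3. C6 bears a methyl group and one hydrogen, and O3 is bonded to C6 alone. H7 passes to O3 and H4 passes to C6, while C6-O3 drops to a single bond. All six named atoms belong to these changes. Each cyclopropyl group is a ring of three carbon atoms joined to N7 through one ring carbon, and neither ring holds a bond that changes as drawn. The products are `[BH2:4][N:7](C1CC1)C1CC1` and ethanol `C[CH2:6][OH:3]`. New in ethanol are H4-C6 and H7-O3: C6 now bears four singly bonded partners, and O3 bears the former H7. In the boron product N7 bears the two cyclopropyl groups and B4, B4 bears two hydrogens, and neither atom carries a formal charge. The geometries come from B3LYP-D3(BJ)/def2-SVP; the barriers, electronic energies in the gas phase, count from the complex of the two partners. Counted from the separated molecules this step's barrier at M06-2X/def2-TZVP is 1.5 kcal/mol: the two first bind to a complex 10.5 kcal/mol below them, and it is from that complex that the climb to the saddle point starts; so the barriers here count from it. This step's barrier reads 12.0 kcal/mol at M06-2X/def2-TZVP and 14.8 kcal/mol at ωB97M-V/def2-TZVP, a move by +2.8 kcal/mol. For that change the class's median is +2.3 kcal/mol over 155 steps computed alike; eight of ten lie between +1.7 kcal/mol and +2.9 kcal/mol; this step lies inside that span. For a next step of this class computed alike: add the class's median to the barrier at M06-2X/def2-TZVP and allow for 0.6 kcal/mol: in eight of ten or more of these steps the sum lay that near the barrier at ωB97M-V/def2-TZVP. For this step too the sum came within the allowance: 14.3 kcal/mol, 0.5 kcal/mol from its barrier at ωB97M-V/def2-TZVP; taken as it is, the barrier at M06-2X/def2-TZVP misses that at ωB97M-V/def2-TZVP by 2.8 kcal/mol; this step is itself among the 155 steps counted.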